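A: How high is the barrier for this ring?

B: Look at the drawing first. `[CH2:7]1[CH2:1][N:4]([C:3](=[O:9])N2CC(C2)O[C@H](c2ccc(Cl)cc2)c2c(Cl)nccc2)[CH2:8][CH2:6][CH:5]1[OH:2]`

A: Which atoms move?

B: The chain C8-C6-C5-C7-C1-N4 closes a piperidine ring through the bond from C8 to N4. N4 is bonded to the carbonyl carbon C3, which also carries an azetidine nitrogen, and the hydroxyl O2 sits on C5. Far along the azetidine, an ether oxygen leads to a carbon bearing a chlorophenyl and a chloropyridine ring. No bond forms or breaks: this is a piperidine ring moving out of its chair. The chair is the one in which O2 on C5 is axial. The path starts from this chair, which need not be the lower one. A chair lies at the start and a twist-boat at the end.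

A: Where do the numbers come from?

B: OrbMol v2 (a neural network potential) provided both energies and geometries. Before any result existed, a forecaster saw the drawing and the motion alone.

B: The forecaster reasoned that N4, tied to the urea carbonyl, sat almost flat with its torsions partly eased, and judged that leaving the chair would cost a little less than in the all-carbon ring. C1 and C8, held in the urea plane, pressed on the azetidine side, and the forecaster thought twisting would relieve this only slightly. O2 began axial in the less favoured chair, and the forecaster reckoned that losing its contacts would trim both energies a little. The forecaster allowed that the hydroxyl hydrogen might lean toward N4, but judged N4 a poor acceptor and O9 out of reach. The distant chloroaryl groups seemed to play no real part. The forecaster pictured a half-chair-like crossing with eclipsing along C6-C5-C7.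

A: What did the calculation find?

B: The measure is gas-phase electronic energy, from the starting minimum. The path crosses a saddle point 10.4 kcal/mol above the start. One starting conformer stands behind the barrier. Counted from the start, the final form is 4.0 kcal/mol higher. That leaves 6.4 kcal/mol for the reverse step.

A: How did the forecast do?

B: For the barrier the guess was 9.5 kcal/mol, 0.9 kcal/mol too low. The guess of 4.2 kcal/mol for end minus start was 0.2 kcal/mol too high.

A: What does the ring look like along the way?

B: At the saddle point the total pucker of the ring comes to 0.56 Å; it is 0.56 Å in the chair and 0.77 Å in the twist-boat. The sum of the three bond angles at N4 goes from about 350° in the chair to 355° at the saddle and to about 355° in the twist-boat. The tilt about C3-N4, counted from flat, is about 30° at the saddle.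

A: What stands behind those energies?

B: The potential aims to copy ωB97M-V in def2-TZVPD.

A: How far does the path run?

B: The other chair lies beyond this step and was left out.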